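`C1COC([C:4]#[N+:2][S-:3])O1.CCS(=O)(=O)[C:7]#[N:9]`

The bonds at stake are C4-N9 and S3-C7, both of which have to be made, while the drawing marks no bond as broken outright: `C1COC([C:4]#[N+:2][S-:3])O1.CCS(=O)(=O)[C:7]#[N:9]>>CCS(=O)(=O)[c:7]1[s:3][n:2][c:4](C2OCCO2)[n:9]1`.

The step drawn here, read from left to right, is a 1,3-dipolar cycloaddition of a nitrile sulfide to a cyano group.

In this case, partner A is `[S-:3][N+:2]#[C:4]C1OCCO1`, which bears N2, S3 and C4, and partner B is `CCS(=O)(=O)[C:7]#[N:9]`, which bears C7 and N9.

As drawn, partner A has a formal positive charge on N2 and a formal negative charge on S3, with a triple bond joining C4 and N2. C4 also carries a five-membered ring with two oxygen atoms, attached through the carbon between them. In partner B a triple bond joins C7 and N9, and C7 also carries the ethylsulfonyl group. The product is `CCS(=O)(=O)[c:7]1[n:9][c:4](C2OCCO2)[n:2][s:3]1`, which contains a new five-membered ring of three different elements. The two ends of the three-atom unit of partner A, S3 and C4, must therefore meet C7 and N9 respectively.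

The drawing leaves several matters open. How close are the reacting atoms at the saddle point, how much has changed there, and which partner gives electrons?

The optimised saddle point has lengths of 2.42 Å for C4-N9 and 2.39 Å for S3-C7 at the transition state. In the finished ring the same pairs show a C4-N9 distance of 1.37 Å at the product end of the path and an S3-C7 distance of 1.74 Å.

For the progress of the bonds, by bond order is meant the Wiberg bond order in the IAO basis, by charge the IAO charge, at B3LYP-D3(BJ)/def2-SVP. C4-N9 has made 11% of its change in bond order at the transition state, and S3-C7 has made 23% of its change in bond order. The two triple bonds of the partners appear with a bond order of 2.34 for C4-N2 and a bond order of 2.59 for N9-C7. On average the two forming bonds stand at 17% of their change in bond order, and the transition state is early.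

Which way does charge pass between the partners? Partner A has given up 0.26 e of charge at the transition state, and partner B has taken up 0.26 e of charge at the transition state.

The next question concerns energy, and here the level is ωB97M-V/def2-TZVP//B3LYP-D3(BJ)/def2-SVP in the gas phase, energies are told in enthalpy and a barrier is measured from the separated molecules, save where something else is named. What does it cost to bend each partner into shape? The electronic distortion energy of partner B at B3LYP-D3(BJ)/def2-SVP in the gas phase, 6.0 kcal/mol, is smaller than that of partner A, 10.5 kcal/mol. Against this cost stands an electronic interaction energy of -24.5 kcal/mol between the two distorted partners at the transition state at B3LYP-D3(BJ)/def2-SVP in the gas phase.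

How high is the barrier? The calculation gives a barrier that comes to -1.8 kcal/mol in enthalpy above the separated molecules at ωB97M-V/def2-TZVP//B3LYP-D3(BJ)/def2-SVP in the gas phase, beside a barrier that comes to 3.6 kcal/mol in enthalpy above the complex of the two partners at ωB97M-V/def2-TZVP//B3LYP-D3(BJ)/def2-SVP in the gas phase.

The separated molecules first bind to a complex that lies 5.4 kcal/mol below them; the saddle point lies above that complex and below the separated molecules: hence the minus sign.

Where does the step end? For the formation of the ring, the computed result is a reaction energy of -66.0 kcal/mol in enthalpy between the separate, relaxed molecules of the two sides at ωB97M-V/def2-TZVP//B3LYP-D3(BJ)/def2-SVP in the gas phase.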